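I start with the two reactants as drawn: `C=[C:6]([NH:1][C:8]#N)[N:7](C)N` and `C=[C:6]([NH:7]C)[NH:1][C:8]#N`. Both have a central carbon, C6, with a methylene end. C6 carries N1, and N1 carries the cyano group through C8. C6 also carries N7, and N7 bears a methyl group. The two reactants differ in one place. N7 bears an amino group in one and a hydrogen in the other. I call them the amino member and the hydrogen member. The change sits directly on a reacting atom.

Now I list the bonds. N7-C8 forms. N1-C8 breaks. N7-C6 breaks. N1-C6 rises to a double bond. The products are `C[N:7](N)[C:8]#N` from the amino member and `C[NH:7][C:8]#N` from the hydrogen member, each with `C=[C:6]=[NH:1]`. The reacting atoms N1, C6, N7 and C8 form a ring of four atoms at the transition state.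

What should the group on N7 do? The forecaster reasoned that the barrier would hang on the availability of the lone pair on N7 and on how easily N7-C6 would loosen. The forecaster expected the lone pair in the hydrogen member to be partly spent on the carbon-carbon double bond. It reasoned that this would give N7-C6 partial double-bond character. It argued that repulsion from the adjacent amino lone pair would make N7 a stronger nucleophile toward C8. That repulsion should also weaken N7-C6. The forecaster expected the amino member to have the lower barrier and guessed a size for the gap.

Barriers are counted from the minimum at the reactant end of the path; unless something else is named they are given in electronic energy, in the gas phase, at ωB97M-V/def2-TZVP//B3LYP-D3(BJ)/def2-SVP. On the direction of the effect, the blind forecast that the amino member would have the lower barrier holds: the barrier in electronic energy above the minimum at the reactant end of the path at ωB97M-V/def2-TZVP//B3LYP-D3(BJ)/def2-SVP in the gas phase for the amino member, 58.3 kcal/mol, is lower than that for the hydrogen member, 61.3 kcal/mol. The blind forecast of 3.0 kcal/mol for the gap by which the amino member would lie below the other, both barriers taken in electronic energy above the minimum at the reactant end of the path at ωB97M-V/def2-TZVP//B3LYP-D3(BJ)/def2-SVP in the gas phase, came out exactly right, which counts as a hit. For the swap on N7, the barrier in electronic energy above the minimum at the reactant end of the path at ωB97M-V/def2-TZVP//B3LYP-D3(BJ)/def2-SVP in the gas phase of the amino member lies 3.0 kcal/mol below that of the hydrogen member.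

I go to the transition states now. The changed atom is N7. I take N7-C6 as my opening question. In the computed saddle points, N7-C6 at the transition state of the amino member, 1.63 Å, is longer than that bond at the transition state of the hydrogen member, 1.57 Å. I want to know how far that bond has come. Bond orders are Wiberg bond orders in the IAO basis, at B3LYP-D3(BJ)/def2-SVP. N7-C6 has made 38% of its change in bond order at the transition state of the amino member, and N7-C6 has made 33% of its change in bond order at the transition state of the hydrogen member.

Next is N7-C8, the other bond at the changed atom. The two members are about the same in the N7-C8 distance, the share of its change in bond order that N7-C8 has made and the share of its change in bond order that N1-C8 has made, all at the transition state.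

I rank the bonds inside each member. At the transition state of the amino member, N7-C6 is less advanced than N7-C8, and N1-C8 is further along than N7-C6 at the transition state of the amino member. At the transition state of the hydrogen member, N7-C6 is less advanced than N7-C8, and at the transition state of the hydrogen member, N7-C6 is less advanced than N1-C8. Where do the saddle points sit on the path? The transition state is late in both members. Where does the step end? In the calculation, the reaction energy in electronic energy between the minima at the two ends of the path at ωB97M-V/def2-TZVP//B3LYP-D3(BJ)/def2-SVP in the gas phase for the hydrogen member, 19.6 kcal/mol, is higher than that for the amino member, 18.5 kcal/mol.

The bond I have left is N1-C8. N1-C8 at the transition state of the amino member, 2.31 Å, is longer than that bond at the transition state of the hydrogen member, 2.22 Å. Does the N1-C8 distance go along with the barrier in this pair?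

In this pair the lower barrier in electronic energy above the minimum at the reactant end of the path at ωB97M-V/def2-TZVP//B3LYP-D3(BJ)/def2-SVP in the gas phase goes with the longer N1-C8 distance at the transition state.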